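`CNC(=O)[CH2:4][CH2:6][O:3][C:5](SC)=[S:1]>>CNC(=O)[CH:4]=[CH2:6].CS[C:5](=[O:3])[SH:1]`

`CS[C:5](=[S:1])[O:3][CH2:6][CH2:4]c1ncco1>>CS[C:5]([SH:1])=[O:3].c1coc([CH:4]=[CH2:6])n1`

Read from left to right, both reactions drawn here are of one class: each is a Chugaev elimination.

Same core in both: a methyl xanthate, with C5 bearing the thione sulfur S1, a methylthio group and O3, and with O3 joined to the methylene carbon C6, which is joined to C4. C4 carries H4. The new bond is H4-S1, while H4-C4 and C6-O3 break. C4-C6 rises to a double bond, O3-C5 rises to a double bond, and C5-S1 drops to a single bond. At the transition state the reacting atoms form a ring of six atoms: S1, C5, O3, C6, C4 and H4.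

The one group that changes stands on C4, the atom that gives up H4 and carries one end of the new alkene. The methylcarbamoyl member has an amide carbonyl carbon attached directly to C4, with a methyl on the amide nitrogen. The oxazol-2-yl member has a five-membered ring holding one oxygen and one nitrogen, attached to C4 through the ring carbon between those two atoms.

Products: each reaction gives an alkene made of C4 and C6 with the group on C4, an acrylamide with a methyl on nitrogen for the methylcarbamoyl member and a vinyl oxazole for the oxazol-2-yl member. The other product is the same in both: C5 is a carbonyl carbon holding O3, the methylthio group and a thiol sulfur S1 bearing the former H4.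

The two barriers have the same kind of zero: the reactant at its lowest located minimum; at 1.0 kcal/mol or less a gap counts as too close to call; the numbers compared are electronic energies in the gas phase; no structure is optimised anew for either level: the geometries are those of B3LYP-D3(BJ)/def2-SVP.

At B3LYP-D3(BJ)/def2-SVP, the methylcarbamoyl member has a barrier of 38.2 kcal/mol and the oxazol-2-yl member one of 39.5 kcal/mol: the two lie 1.3 kcal/mol apart, and the methylcarbamoyl member has the lower barrier.

At ωB97M-V/def2-TZVP one finds a barrier of 43.0 kcal/mol for the methylcarbamoyl member and of 44.3 kcal/mol for the oxazol-2-yl member; between the two lies a gap of 1.3 kcal/mol, the methylcarbamoyl member being the lower.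

From B3LYP-D3(BJ)/def2-SVP to ωB97M-V/def2-TZVP the methylcarbamoyl member's barrier moves by +4.8 kcal/mol and the oxazol-2-yl member's by +4.8 kcal/mol: taken as the oxazol-2-yl member's barrier less the methylcarbamoyl member's, the gap is +1.3 kcal/mol before the change and after, the same to the tenth.

For the 74 pairs counted in this class, which 90 reactions make up, barriers move by 6.0 kcal/mol in the median, gaps by 0.6 kcal/mol, each taken without its sign; in eight of ten pairs the gap moves by 1.2 kcal/mol at most; among the 55 pairs with a called gap at B3LYP-D3(BJ)/def2-SVP the order is the same at ωB97M-V/def2-TZVP for 45, the other way round for none and too close to call for 10; this pair is among those counted.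

Turning to a further pair of the class, the gap at ωB97M-V/def2-TZVP is usually found within 1.2 kcal/mol of the gap at B3LYP-D3(BJ)/def2-SVP; a barrier by itself moves by 6.0 kcal/mol in the median, at least twice as far as a gap (0.6 kcal/mol); the 1.2 kcal/mol comes from the spread of the gaps' moves and says nothing of the error of either level.

This pair's own move of the gap, 0.0 kcal/mol, lies within the 1.2 kcal/mol that covers eight cases of ten; the pair's order holds: the methylcarbamoyl member has the lower barrier at B3LYP-D3(BJ)/def2-SVP and at ωB97M-V/def2-TZVP.

How often such an estimate holds was counted on some computed cases of the class; for further cases it may hold less often.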